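Which bonds must be made, and which broken, in `C=CC[N:5]=[N+:8]=[N-:6].FC(F)(F)[C:7]#[CH:4]>>C=CC[n:5]1[n:8][n:6][c:7](C(F)(F)F)[cH:4]1`?

As drawn, from left to right, this step is a 1,3-dipolar cycloaddition of an azide to an alkyne.

Two bonds form, N5-C4 and N6-C7, and each joins a nitrogen of the azide to a carbon of the alkyne. What gets broken? As drawn, no bond is lost outright. N5-N8 and N8-N6 are drawn as double bonds in the azide and C4-C7 as a triple bond in the alkyne; each gives up bond order and stays in place as a ring bond.

Now look at each molecule. The azide is allyl azide, a chain of three nitrogens. N5 is the inner nitrogen, bonded to the methylene carbon of the allyl group and doubly bonded to N8. N8, the central nitrogen, carries the formal positive charge, and N6, the terminal nitrogen, carries the formal negative charge. What does the allyl group hold beyond that methylene? A carbon-carbon double bond at its end, drawn alike on both sides of the arrow.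

The other molecule is a terminal alkyne. What sits on its two labelled carbons? C4 bears a hydrogen. C7 bears the trifluoromethyl group. The drawing pairs the two molecules in one particular way: C4 is joined to N5, the nitrogen with the allyl group, and C7 is joined to N6, the nitrogen with no substituent.

The product holds a new five-membered ring of N5, N8, N6, C7 and C4, a triazole, with the allyl group on N5, the hydrogen on C4 and the trifluoromethyl group on C7.

Counted from the separated molecules: electronic energies, gas phase, geometries from B3LYP-D3(BJ)/def2-SVP throughout. This step's barrier is 17.7 kcal/mol at M06-2X/def2-TZVP and 15.9 kcal/mol at ωB97M-V/def2-TZVP: it moves by -1.8 kcal/mol. Of its class 125 steps are computed alike: for them that move has a median of -2.7 kcal/mol, and eight of ten lie between -3.2 kcal/mol and -2.3 kcal/mol: this step lies over the upper end of that span. Add the class's median to a barrier at M06-2X/def2-TZVP: in eight of ten or more of these steps the sum lay within 0.5 kcal/mol of the barrier at ωB97M-V/def2-TZVP; on a next step of the class allow for as much. For this step the sum is 15.0 kcal/mol and the barrier at ωB97M-V/def2-TZVP 15.9 kcal/mol: 0.9 kcal/mol apart, outside the allowance.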